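The reactant `CN[C:6](=O)/[C:9]([OH:3])=[CH:2]/O` is an enediol that carries an amide. C9 and C2 are joined by a double bond as drawn. C9 bears the hydroxyl oxygen O3 and the amide carbonyl carbon C6. C2 bears one hydrogen and a second hydroxyl group. C6 itself holds its carbonyl oxygen and the methylamino nitrogen, and these two attachments are the same on both sides of the reaction. In the product `[H]/[O+:3]=[C-:9]\[CH:2](O)[C:6](=O)NC` the amide carbon is attached to C2, which now has four single bonds: to C9, to C6, to its hydroxyl oxygen and to its hydrogen. C9 is left with two neighbours only, C2 and O3, and is drawn with a negative formal charge beside a positive one on O3, which still carries its hydrogen.

Reading the two drawings against each other gives the bond changes. The bond C6-C9 breaks. The bond C6-C2 forms. The amide group thus shifts from one carbon of the former double bond to its neighbour. C9-C2 drops to a single bond, and C9-O3 rises to a double bond. The three atoms C6, C9 and C2 are the reacting atoms, and at the transition state they form a ring of three atoms.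

Several things are open. How high does the energy stand along the migration, and where is its top? Where in the course of the bond changes does the transition state lie? Does the path run through one stage or through several? How far has each of the two bonds at C6 changed at either end of the stretch?

Two conventions come before the numbers. For the bonds, the bond orders are of Wiberg's kind, in the IAO basis. For the energies, what follows is electronic energy at B3LYP-D3(BJ)/def2-SVP in the gas phase wherever nothing else is named, with each barrier counted from the minimum at the reactant end of the path.

The place to look at the reactant end is the triangle itself, that is, the distance from C6 to each of its two partners. The calculation gives the following state of the triangle: 1% into the stretch of the path in which the bonds change, the electronic energy at B3LYP-D3(BJ)/def2-SVP in the gas phase stands at 30.6 kcal/mol above the minimum at the reactant end of the path; C6-C2 is 2.22 Å long (bond order 0.06), C6-C9 is 1.51 Å long (0.94).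

The next matter is the top of the path. As to its place, the transition state comes at 66% of the stretch of the path in which the bonds change. The calculation gives a barrier of 69.1 kcal/mol in electronic energy above the minimum at the reactant end of the path at B3LYP-D3(BJ)/def2-SVP in the gas phase. A single-point energy on the same geometries gives a barrier of 66.6 kcal/mol in electronic energy above the minimum at the reactant end of the path at ωB97M-V/def2-TZVP//B3LYP-D3(BJ)/def2-SVP in the gas phase. On the character of the saddle point, judged by how far the bond changes have come, the transition state is central. As to the course of the whole migration, the path has a single stage.

What remains is the product end, where the same two distances from C6 are read once again, along with the energy at which the path arrives. There the calculation gives this: 98% into the stretch of the path in which the bonds change, the electronic energy at B3LYP-D3(BJ)/def2-SVP in the gas phase stands at 58.1 kcal/mol above the minimum at the reactant end of the path; C6-C2 is 1.58 Å long (bond order 0.85), C6-C9 is 2.25 Å long (0.07).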